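Student: How close can one come to the barrier and the saddle-point geometry of this rearrangement from the drawing alone?

Let us take one blind attempt and hold it against the calculation. The forecaster could see the two structures, the list of bonds that change, and the level and medium that were asked for. It saw no energy, no distance and no bond order. The step is `C[O:4][C:8](C)(C)[C@@H:5]1O[C:3]1=O>>C[O:4][C:3](=O)O[CH:5]=[C:8](C)C`.

Read the drawing yourself to begin with. In the reactant `C[O:4][C:8](C)(C)[C@@H:5]1O[C:3]1=O`, C5 and C3 sit in a ring of three atoms with an oxygen, and C3 carries the carbonyl oxygen. C5 is also bonded to C8, which holds two methyl groups and the methoxy oxygen O4. In the product `C[O:4][C:3](=O)O[CH:5]=[C:8](C)C`, O4 is bonded to C3. So C3-C5 breaks, C8-O4 breaks, C3-O4 forms, and C8-C5 rises to a double bond. The four reacting atoms C3, C5, C8 and O4 form a ring of four atoms at the transition state.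

Now the reasoning of the blind attempt. The forecaster reasoned that the ring bond C3-C5 is weak and that its cleavage would cost little. It expected this cleavage to be the driving event and the transfer of the oxygen to come behind it. The new bond C3-O4 should therefore still be long at the saddle point. The forecaster thought that O4 would keep its grip on C8 until the new bond had grown, so that C8-O4 should be stretched only moderately. The forecaster argued that the two methyl groups and the methoxy group would support positive charge on C5 and C8, which should keep the barrier down. With breaking advanced and forming incomplete, the forecaster judged that the transition state would be central.

Then the calculation, geometry before energy. The saddle point shows C3-C5 at 1.57 Å and C8-O4 at 2.02 Å and C3-O4 at 1.63 Å at the transition state. On the two bonds of O4: C3-O4 at the transition state, 1.63 Å, is shorter than C8-O4, 2.02 Å. For what follows, the bond orders are of Wiberg's kind, in the IAO basis and the charges are IAO charges, at B3LYP-D3(BJ)/def2-SVP on the data set's geometries. On how far each bond has changed: C3-C5 has made 29% of its change in bond order at the transition state, and C8-O4 has made 63% of its change in bond order. For the new bond, C3-O4 has made 57% of its change in bond order. The ring bond can be set beside each of the other two: at the transition state, C8-O4 is further along than C3-C5, and C3-O4 is further along than C3-C5 at the transition state. So the blind forecast that the cleavage of C3-C5 would run ahead of the transfer of the oxygen does not hold. Over the whole set, the three forming and breaking bonds have made 49% of their change in bond order on average at the transition state. The calculation also gives C8-C5 with a bond order of 1.16. The charges there include a charge of 0.24 e on C8 and a charge of -0.07 e on C5.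

For the energies, the level is B3LYP-D3/TZVP in the gas phase and the energies are given in electronic energy, unless something else is named; a barrier is counted from the reactant as the data set optimised it on its own. The RGD1 data set reports no path followed from this saddle point at a DFT level; it assigned the saddle point to this reaction with a trained classifier; the energies, at B3LYP-D3/TZVP, are the set's own, and the bond orders and charges are ours, at B3LYP-D3(BJ)/def2-SVP on the set's geometries. The data set lists this step in the opposite direction: the side told here as the reactant is the one that it lists as the product, and the barrier told here is counted from the data set's own energies of the saddle point and of that side. The calculation gives a barrier of 49.9 kcal/mol in electronic energy at B3LYP-D3/TZVP in the gas phase (above the reactant as the data set optimised it on its own). For the two sides it gives a reaction energy of -31.8 kcal/mol in electronic energy at B3LYP-D3/TZVP in the gas phase (between the molecules of the two sides, each as the data set optimised it on its own). The way back has a reverse barrier of 81.7 kcal/mol in electronic energy at B3LYP-D3/TZVP in the gas phase (above the product as the data set optimised it on its own).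

That leaves the verdicts, item by item. On the look of the saddle point: the blind forecast that the transition state would be central holds: the transition state is central. On the breaking bond of O4: the blind forecast of 1.65 Å for C8-O4 at the transition state came out 0.37 Å too short. On the forming bond: the forecast of 2.05 Å for C3-O4 came out 0.42 Å too long. On the height: the blind forecast of 22.0 kcal/mol for the barrier in electronic energy at B3LYP-D3/TZVP in the gas phase (above the reactant as the data set optimised it on its own) came out 27.9 kcal/mol too low.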